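`C1CC1[C:4]#[N+:5][O-:1].CC/[CH:3]=[CH:2]/C=O`

Two new bonds have to be made, C4-C3 and O1-C2, and no bond of the drawn structures is cut outright. The labelled reaction is `C1CC1[C:4]#[N+:5][O-:1].CC/[CH:3]=[CH:2]/C=O>>CC[C@@H:3]1[C:4](C2CC2)=[N:5][O:1][C@H:2]1C=O`. One partner, `C1CC1[C:4]#[N+:5][O-:1]`, carries a cyclopropyl ring on C4, which is drawn with a triple bond to N5; N5 bears a formal positive charge and O1 a formal negative one. The other partner, `CC/[CH:3]=[CH:2]/C=O`, holds the double bond C3-C2, with an ethyl group on C3 and the aldehyde group on C2. In the product `CC[C@@H:3]1[C:4](C2CC2)=[N:5][O:1][C@H:2]1C=O` the atoms O1, C2, C3, C4 and N5 make up a ring of five members. Within it C4-N5 drops to a double bond and C3-C2 drops to a single bond, while the cyclopropyl ring, the ethyl group and the aldehyde group are carried along unchanged as substituents. C3 and C2 each become stereocentres in the ring.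

The drawing alone leaves several things open. Do the two new bonds change at one and the same place on the path, or one after the other? Where on the path does the energy reach its top, and how high is that top? How does the molecule stand at the end of the stretch in which the bonds change?

Two conventions are needed to follow the path. For the measure of bonding, the bond orders are of Wiberg's kind, in the IAO basis. For the energies, barriers are counted from the complex of the two partners; unless something else is named they are given in electronic energy, in the gas phase, at B3LYP-D3(BJ)/def2-SVP.

The reacting atoms form a ring of five atoms at the transition state, with the aldehyde's carbonyl group s-cis to the reacting double bond C3-C2. The place of this saddle point on the path is the next thing to settle: the transition state comes at 32% of the stretch of the path in which the bonds change. There the climb comes out as a barrier in electronic energy above the complex of the two partners at B3LYP-D3(BJ)/def2-SVP in the gas phase that comes to 13.9 kcal/mol. A second treatment of the same geometry yields a barrier in electronic energy above the complex of the two partners at ωB97M-V/def2-TZVP//B3LYP-D3(BJ)/def2-SVP in the gas phase that comes to 16.8 kcal/mol.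

Beyond the saddle point the thing to look at is the pair of contacts that close the ring, the carbon-carbon contact at one side and the oxygen-carbon contact at the other. Their lengths and bond orders can be read side by side at the middle of the stretch: at 50% of the stretch of the path in which the bonds change the electronic energy at B3LYP-D3(BJ)/def2-SVP in the gas phase is 9.4 kcal/mol above the complex of the two partners, with C4-C3 at 1.84 Å (bond order 0.65), O1-C2 at 2.24 Å (0.36).

What remains is the far end of the stretch, where the ring of the product is to be compared with its drawn form. The quantities to watch are again the two lengths, the two bond orders and the energy relative to the starting complex. In the calculation, at 100% of that stretch the energy is -23.1 kcal/mol, with C4-C3 at 1.54 Å (bond order 0.96), O1-C2 at 1.55 Å (0.86).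

The question of sequence is still open, and it concerns only the two bonds that are newly made. As for that sequence, along the path C4-C3 changes before O1-C2.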